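`CC(C)(C)[N:7]=[N+:2]=[N-:9].C[C:4]#[C:6]Br>>CC(C)(C)[n:7]1[n:2][n:9][c:6](Br)[c:4]1C`

`COc1cccc([N:7]=[N+:2]=[N-:9])c1.C[C:4]#[C:6]Br>>COc1cccc(-[n:7]2[n:2][n:9][c:6](Br)[c:4]2C)c1`

Read from left to right, both reactions drawn here are of one class: each is a 1,3-dipolar cycloaddition of an azide to an alkyne.

The single change between the two structures is the group on N7: a tert-butyl group in the tert-butyl member, a 3-methoxyphenyl group in the 3-methoxyphenyl member. In the tert-butyl member, N7 is bonded to a carbon that carries three methyl groups. In the 3-methoxyphenyl member, N7 is bonded to a carbon of a benzene ring, and the methoxy group stands meta to that carbon. Everything else in the drawings is shared. Each azide is a chain of three nitrogens, N7, N2 and N9, with a positive formal charge on N2 and a negative one on N9. The partner in each reaction is one alkyne: C4 and C6 are joined by a triple bond, C4 carries a methyl group and C6 carries a bromine. Two bonds form, N7-C4 and N9-C6, and no bond is drawn as breaking. No atom leaves, so each product holds every atom of its two starting molecules. C4-C6 is a triple bond in the alkyne and a ring bond in the product. The varied group stands directly on N7, one of the atoms that takes a new bond. Each product is a triazole, a ring of five atoms running N7, N2, N9, C6, C4, with the varied group on N7, the methyl group on C4 and the bromine on C6.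

Electronic energy and the level B3LYP-D3(BJ)/def2-SVP hold for every barrier here; for either member a barrier is the height above the separated molecules; at 1.0 kcal/mol or less a gap counts as too close to call; one set of geometries, from the gas phase, serves both media.

In the gas phase one finds a barrier of 17.6 kcal/mol for the tert-butyl member and of 16.1 kcal/mol for the 3-methoxyphenyl member: the two lie 1.5 kcal/mol apart, and the 3-methoxyphenyl member has the lower barrier.

For the tert-butyl member the barrier in a conductor-like polarizable continuum model of acetonitrile is 18.4 kcal/mol, for the 3-methoxyphenyl member it is 17.1 kcal/mol, a gap of 1.3 kcal/mol with the 3-methoxyphenyl member as the lower.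

Between the gas phase and the conductor-like model of acetonitrile the two barriers move by +0.8 kcal/mol (the tert-butyl member) and +1.0 kcal/mol (the 3-methoxyphenyl member); the gap between the two, counted as the 3-methoxyphenyl member's barrier less the tert-butyl member's, changes from -1.5 kcal/mol to -1.3 kcal/mol, by 0.2 kcal/mol.

Across 420 counted pairs of 327 reactions in this class, the sizes of the moves have these medians: 2.0 kcal/mol for a barrier, 0.3 kcal/mol for a gap; for eight of ten gaps the move is 0.8 kcal/mol or less; where the gap is called in the gas phase, in 226 pairs, the order holds in the conductor-like model of acetonitrile in 185, turns in none and is too close to call in 41; this pair is among those counted.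

Should a further pair of this class come up, the gap in the conductor-like model of acetonitrile is usually found within 0.8 kcal/mol of the gap in the gas phase; the barriers themselves move at least twice as far: 2.0 kcal/mol in the median against 0.3 kcal/mol; how true the continuum model is lies outside these numbers.

This pair's gap moves by 0.2 kcal/mol, within the 0.8 kcal/mol that eight of ten keep; the order of the two holds, with the 3-methoxyphenyl member the lower in the gas phase as in the conductor-like model of acetonitrile.

How often such an estimate holds was counted on some computed cases of the class; for further cases it may hold less often.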